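`C/[CH:5]=[CH:2]/[CH:3]=[CH:6]\[C:4](Oc1ccccc1)=[C:1]=O`

The bonds to be made and broken lie among the labelled carbons C1 to C6 of `C/[CH:5]=[CH:2]/[CH:3]=[CH:6]\[C:4](Oc1ccccc1)=[C:1]=O>>C[C@H:5]1[CH:2]=[CH:3][CH:6]=[C:4](Oc2ccccc2)[C:1]1=O`. The step drawn here, read from left to right, is a six-electron ring closure of a dienylketene to a cyclohexa-2,4-dienone.

The reactant, `C/[CH:5]=[CH:2]/[CH:3]=[CH:6]\[C:4](=[C:1]=O)Oc1ccccc1`, is an open chain with a ketene unit at one end and a methyl group at the other. In the ketene unit, C1 is the central carbon, double-bonded both to its oxygen and to C4. C4 carries a phenoxy group through oxygen and is singly bonded to C6. C6 and C3 each bear one hydrogen and are joined by a double bond, drawn with C4 and C2 on the same side. C3 is singly bonded to C2, and C2 is double-bonded to C5, drawn with C3 and the methyl group on opposite sides. C2 bears one hydrogen; C5 bears one hydrogen and the methyl group. The diene part thus runs through C5, C2, C3 and C6, and it is attached to the ketene unit at C4.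

C1 and C5 stand at the two ends of this unsaturated carbon chain, and they are the atoms that have to join. C1-C5 is the one new bond, and no bond is lost outright. The other changes are changes of order along the chain: C1-C4 drops to a single bond, C4-C6 rises to a double bond, C6-C3 drops to a single bond, C3-C2 rises to a double bond, and C2-C5 drops to a single bond.

The product, `C[C@H:5]1[CH:2]=[CH:3][CH:6]=[C:4](Oc2ccccc2)[C:1]1=O`, holds a six-membered carbon ring. In it, C1 is a ketone carbon bonded to C4 and C5, C4 bears the phenoxy group on a ring double bond, and C5 is a stereocentre bearing the methyl group and one hydrogen, with one configuration drawn.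

B3LYP-D3(BJ)/def2-SVP for energies, geometries and harmonic frequencies alike, an ideal gas at 298.15 K and 1 atm; in this class one molecule passes through the saddle point, and barriers count from the reactant at its lowest located minimum. A Gibbs free energy of activation adds to the electronic barrier the changes in zero-point energy, thermal enthalpy and, times minus the temperature, entropy. 4.5 kcal/mol in electronic energy, 6.3 kcal/mol in free energy: a correction of +1.8 kcal/mol. By itself the entropy term is +2.7 kcal/mol: on one molecule's way to the saddle point, translation and nearly all rotation stay as they were. Four in five of 66 counted reactions of the class show a correction from +0.7 kcal/mol to +2.1 kcal/mol, median +1.3 kcal/mol; here it lies inside that range. For a further reaction of the class: its electronic barrier plus 1.3 kcal/mol, margin 0.8 kcal/mol: enough in at least four of five counted reactions. Here: 4.5 kcal/mol plus 1.3 kcal/mol makes 5.8 kcal/mol, against 6.3 kcal/mol computed: 0.5 kcal/mol apart, inside the margin.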